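`O=C[C:8](C=O)=[S+:7][O-:6].c1coc([C:4]#[CH:9])n1`

Five atoms, C8, S7, O6, C9 and C4, make up the ring in which the bonds change in `O=C[C:8](C=O)=[S+:7][O-:6].c1coc([C:4]#[CH:9])n1>>O=C[C:8]1(C=O)[S:7][O:6][CH:9]=[C:4]1c1ncco1`. The step drawn here, read from left to right, is a 1,3-dipolar cycloaddition of a sulfine (a thiocarbonyl oxide) to an alkyne. On the left, C8 carries two formyl groups and a double bond to S7. S7 bears a formal positive charge, and O6, bonded to S7, a formal negative one. In the alkyne, C4 carries the oxazole ring and C9 carries a hydrogen atom. Two bonds form: C8-C4 and O6-C9. C8-S7 drops to a single bond, and C4-C9 drops to a double bond. The product is a neutral five-membered ring in which S7 remains bonded to O6, and the oxazole ring stands on C4 of the new ring double bond.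

Reading the structures leaves the energy open. How high is the saddle point on the way to this ring? From which point on the path is that height counted, and how far does the figure move with the level of theory? Throughout, unless something else is named, barriers are counted from the separated molecules and given in electronic energy, in the gas phase, at ωB97M-V/def2-TZVP//B3LYP-D3(BJ)/def2-SVP. For this step the calculation gives an 18.0 kcal/mol barrier above the separated molecules, in electronic energy at ωB97M-V/def2-TZVP//B3LYP-D3(BJ)/def2-SVP in the gas phase.

The two partners also form a complex, a minimum at the reactant end of the path and a starting point of its own. That minimum gives the step a 26.0 kcal/mol barrier above the complex of the two partners, in electronic energy at ωB97M-V/def2-TZVP//B3LYP-D3(BJ)/def2-SVP in the gas phase. How far apart do the two zeros lie at the level of the geometries? Counted from the complex of the two partners the barrier in electronic energy at B3LYP-D3(BJ)/def2-SVP in the gas phase is 10.7 kcal/mol higher than counted from the separated molecules. One caution: in a basis of this size each partner borrows the other's basis functions once the two are close, which lowers the complex and the transition state by a few kcal/mol against the separated molecules (basis-set superposition).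

What becomes of the barrier when the geometries stay as they are and the energy alone is evaluated anew? Across the levels, the barrier in electronic energy above the separated molecules in the gas phase, always with the saddle point and the minima on both sides as optimised at B3LYP-D3(BJ)/def2-SVP, comes to 7.5 kcal/mol at B3LYP-D3(BJ)/def2-SVP, 16.7 kcal/mol at B3LYP/6-31G(d), 15.8 kcal/mol at B3LYP-D3(BJ)/def2-TZVP, 13.0 kcal/mol at ωB97X-D/def2-SVP and 18.0 kcal/mol at ωB97M-V/def2-TZVP. Each of these values can be set against the level of the geometries. For the smaller basis without dispersion correction, from B3LYP-D3(BJ)/def2-SVP to B3LYP/6-31G(d)//B3LYP-D3(BJ)/def2-SVP the barrier, counted from the separated molecules, rises by 9.2 kcal/mol; both barriers are in electronic energy in the gas phase. With the functional kept and the basis set changed, from B3LYP-D3(BJ)/def2-SVP to B3LYP-D3(BJ)/def2-TZVP//B3LYP-D3(BJ)/def2-SVP the barrier, counted from the separated molecules, rises by 8.3 kcal/mol; both barriers are in electronic energy in the gas phase. With the basis set kept and the functional changed, from B3LYP-D3(BJ)/def2-SVP to ωB97X-D/def2-SVP//B3LYP-D3(BJ)/def2-SVP the barrier, counted from the separated molecules, rises by 5.5 kcal/mol; both barriers are in electronic energy in the gas phase.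

Where does the step lead? The ring closure has a reaction energy of -47.9 kcal/mol between the minima at the two ends of the path, in electronic energy at ωB97M-V/def2-TZVP//B3LYP-D3(BJ)/def2-SVP in the gas phase. The same path shows a reaction energy of -54.0 kcal/mol between the minima at the two ends of the path, in electronic energy at B3LYP-D3(BJ)/def2-SVP in the gas phase.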